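`C1COC([c:8]2[n:1][n:9][cH:2][n:3][n:4]2)O1.CO[C:11]#[CH:6]`

Notes to self on this one. Start with the drawing. The six-membered ring with four nitrogens has two carbons. C8 carries the dioxolanyl group and sits between N1 and N4. C2 carries only a hydrogen and sits between N9 and N3. On the alkyne, C11 carries the methoxy group and C6 carries a hydrogen. The step as drawn: `C1COC([c:8]2[n:1][n:9][cH:2][n:3][n:4]2)O1.CO[C:11]#[CH:6]>>CO[C:11]1=[CH:6][C@@H:2]2[N:9]=[N:1][C@@:8]1(C1OCCO1)[N:4]=[N:3]2`.

As drawn, from left to right, this step is a Diels-Alder reaction of an azine with an alkyne.

Two carbon-carbon bonds must form, C2-C6 and C8-C11. In the drawn product N3-N4 and N9-N1 are double bonds, and so is C6-C11.

Now what the forecaster made of these structures. The forecaster reasoned that C2 and C8 would be electrophilic because nitrogens flank each of them. It reasoned that the methoxy group would push electron density toward C6. It judged C2 to be the more accessible and more electrophilic ring carbon, and it expected C6 to bond there. It expected C8-C11 to lag behind C2-C6 on weaker electronic matching between the two substituted carbons. It expected one stage with no intermediate. The forecaster judged alkynes to be less reactive partners than alkenes, and it thought the ring carried no strong activating group; it guessed a figure for the barrier from those two points. The forecaster reasoned that the forming bonds would still be long at the saddle point, and it expected the transition state to sit midway, central.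

Now the path. Here the level is B3LYP-D3(BJ)/def2-SVP in the gas phase, energies are told in electronic energy and a barrier is measured from the complex of the two partners, save where something else is named. By bond order is meant the Wiberg bond order in the IAO basis, by charge the IAO charge.

Look at C2-C6 and C8-C11: 3% into the stretch of the path in which the bonds change, the electronic energy at B3LYP-D3(BJ)/def2-SVP in the gas phase stands at 9.4 kcal/mol above the complex of the two partners; C2-C6 is 2.48 Å long (bond order 0.08), C8-C11 is 2.78 Å long (0.04).

Where does the transition state lie? 36% of the stretch of the path in which the bonds change lies before the transition state. At the transition state, C8-C11 is less advanced than C2-C6. As for its position, the blind forecast that the transition state would be central does not hold: at the transition state the two forming bonds stand, on average, at 29% of their change in bond order; under 40% counts as early and over 60% as late, so it is early; the per cent of the stretch measures something else, the place on the way.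

How high is the saddle point? The calculation gives a barrier of 22.3 kcal/mol above the complex of the two partners, in electronic energy at ωB97M-V/def2-TZVP//B3LYP-D3(BJ)/def2-SVP in the gas phase. The path's own profile carries a barrier of 18.7 kcal/mol above the complex of the two partners, in electronic energy at B3LYP-D3(BJ)/def2-SVP in the gas phase. The blind forecast of 17.0 kcal/mol for the barrier in electronic energy above the complex of the two partners at B3LYP-D3(BJ)/def2-SVP in the gas phase lies 1.7 kcal/mol under the calculated value and counts as a hit.

Do C2-C6 and C8-C11 change together or one after the other? The blind forecast that C2-C6 would change before C8-C11 along the path holds: along the path C8-C11 lags behind C2-C6. C2-C6 is half changed at 41% of the stretch of the path in which the bonds change, and C8-C11 is half changed at 65% of that stretch. The blind forecast that the path would run in one stage holds: the path has a single stage.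

Once again C2-C6 and C8-C11: 73% into the stretch of the path in which the bonds change, the electronic energy at B3LYP-D3(BJ)/def2-SVP in the gas phase stands at 5.5 kcal/mol below the complex of the two partners; C2-C6 is 1.58 Å long (bond order 0.92), C8-C11 is 2.03 Å long (0.60).

The path goes on beyond the point at 73% of that stretch: the energy there is still 31.8 kcal/mol above the minimum at the product end of the path. The step comes out at a -37.3 kcal/mol reaction energy between the minima at the two ends of the path, in electronic energy at B3LYP-D3(BJ)/def2-SVP in the gas phase.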